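`C[C:8]([CH:3]=[CH2:6])=[CH2:5].N#C[C:4]#[CH:2]>>C[C:8]1=[CH:3][CH2:6][CH:2]=[C:4](C#N)[CH2:5]1`

`c1ccc([C:8]([CH:3]=[CH2:6])=[CH2:5])cc1.N#C[C:4]#[CH:2]>>N#C[C:4]1=[CH:2][CH2:6][CH:3]=[C:8](c2ccccc2)[CH2:5]1`

As drawn, from left to right, either reaction is a Diels-Alder reaction with an alkyne as the dienophile.

Notes to self. Same in both the methyl member and the phenyl member: the alkyne, with C2 and C4 joined by a triple bond, a hydrogen on C2 and the cyano group on C4. Same too: the four diene carbons in a row, C5, C8, C3, C6, with double bonds C8-C5 and C6-C3 and the single bond C3-C8 between them. Two bonds form: C6-C2 at one end of the diene and C5-C4 at the other. No bond breaks. Redrawing the rest: C6-C3 drops to a single bond, C8-C5 drops to a single bond, C3-C8 rises to a double bond, and C2-C4 drops to a double bond. The one change between the members is the group on C8: methyl in the methyl member, phenyl in the phenyl member. C8 is an inner diene carbon. It gains no bond to the alkyne itself, and it stands next to C5, which does. Products: in each member a cyclohexadiene, a ring of six carbons, C8, C3, C6, C2, C4, C5, with double bonds C3-C8 and C2-C4. C5 and C6 are now methylene carbons. C5 links C8, carrying the methyl or phenyl group, to C4, carrying the cyano group.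

Both members' barriers are counted from the separated molecules; the geometries come from the gas phase for both media; a gap is called only where it is larger than 1.0 kcal/mol; electronic energy and the level B3LYP-D3(BJ)/def2-SVP apply to every barrier here.

The barriers in the gas phase are 13.8 kcal/mol for the methyl member and 12.2 kcal/mol for the phenyl member: the phenyl member has the lower barrier, by 1.6 kcal/mol.

In a conductor-like polarizable continuum model of toluene the barrier is 13.5 kcal/mol for the methyl member and 11.7 kcal/mol for the phenyl member; the gap is 1.8 kcal/mol, and the lower barrier is the phenyl member's.

From the gas phase to the conductor-like model of toluene the methyl member's barrier moves by -0.3 kcal/mol and the phenyl member's by -0.5 kcal/mol; the gap between the two, counted as the phenyl member's barrier less the methyl member's, changes from -1.6 kcal/mol to -1.8 kcal/mol, by 0.2 kcal/mol.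

Across 210 counted pairs of 233 reactions in this class, the median size of a barrier's move is 0.3 kcal/mol, that of a gap's move 0.2 kcal/mol; 0.5 kcal/mol or less is the move of eight gaps in ten; 135 of the pairs have a gap that is called in the gas phase: in the conductor-like model of toluene the order is kept in 126 of these, turned round in none and too close to call in 9; this pair is among those counted.

When a further pair of the class is taken up, the estimate of the gap in the conductor-like model of toluene is the gap in the gas phase, to within 0.5 kcal/mol in eight cases of ten; a single barrier moves further, though by less than twice as much: 0.3 kcal/mol in the median against 0.2 kcal/mol; the 0.5 kcal/mol comes from the spread of the gaps' moves and says nothing of the error of the continuum model.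

This pair's gap moves by 0.2 kcal/mol, within the allowance of 0.5 kcal/mol; the phenyl member has the lower barrier in the gas phase and in the conductor-like model of toluene alike: the order holds.

How often such an estimate holds was counted on some computed cases of the class; for further cases it may hold less often.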